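`COC(=O)c1ccc(/[N:9]=[C:8](\C)[N-:6][N+:4]#[C:5]C)cc1`

The ester group sits para on a benzene ring, and that ring is bonded to N9. N9 is doubly bonded to C8, which carries a methyl group and is bonded to N6. N6 bears the formal negative charge. Its neighbour N4 bears the positive charge and is triply bonded to C5, and C5 carries the second methyl group. The reaction as drawn is `COC(=O)c1ccc(/[N:9]=[C:8](\C)[N-:6][N+:4]#[C:5]C)cc1>>COC(=O)c1ccc(-[n:9]2[c:5](C)[n:4][n:6][c:8]2C)cc1`.

The step drawn here, read from left to right, is a ring closure of an N-imidoyl nitrile imine to a 4H-1,2,4-triazole.

What must change? C5-N9 forms. N6-C8 rises to a double bond, N4-C5 drops to a double bond, and C8-N9 drops to a single bond. The product holds a five-membered ring.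

How high is the saddle point on the way there, what happens to that number as the kind of energy changes, and from where is it counted? Unless something else is named, an energy here is an electronic energy at ωB97M-V/def2-TZVP on geometries from B3LYP-D3(BJ)/def2-SVP in the gas phase, and a barrier is counted from the reactant at its lowest located minimum. For this step the calculation places a barrier of 4.2 kcal/mol in electronic energy above the reactant at its lowest located minimum at ωB97M-V/def2-TZVP//B3LYP-D3(BJ)/def2-SVP in the gas phase.

What do the vibrations add? The next kind of energy brings a barrier of 3.7 kcal/mol in electronic energy with zero-point energy above the reactant at its lowest located minimum at ωB97M-V/def2-TZVP//B3LYP-D3(BJ)/def2-SVP in the gas phase. Going from electronic energy to electronic energy with zero-point energy at B3LYP-D3(BJ)/def2-SVP in the gas phase moves the barrier, counted from the reactant at its lowest located minimum, by 0.5 kcal/mol, which counts as about the same.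

The enthalpy of activation is the difference in enthalpy between the saddle point and the reactant, the heat taken up at constant pressure on the way to the saddle point. For this molecule the calculation has a barrier of 3.2 kcal/mol in enthalpy above the reactant at its lowest located minimum at ωB97M-V/def2-TZVP//B3LYP-D3(BJ)/def2-SVP in the gas phase.

What does free energy make of the step? Its harmonic form comes to a barrier of 4.7 kcal/mol in free energy (harmonic, 1 atm) above the reactant at its lowest located minimum at ωB97M-V/def2-TZVP//B3LYP-D3(BJ)/def2-SVP in the gas phase. Going from electronic energy to free energy (harmonic, 1 atm) at B3LYP-D3(BJ)/def2-SVP in the gas phase moves the barrier, counted from the reactant at its lowest located minimum, by 0.5 kcal/mol, which counts as about the same.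

And the low modes? Their treatment after Grimme brings a barrier of 4.3 kcal/mol in free energy (low modes after Grimme, 1 atm) above the reactant at its lowest located minimum at ωB97M-V/def2-TZVP//B3LYP-D3(BJ)/def2-SVP in the gas phase. Going from electronic energy to free energy (low modes after Grimme, 1 atm) at B3LYP-D3(BJ)/def2-SVP in the gas phase moves the barrier, counted from the reactant at its lowest located minimum, by 0.1 kcal/mol, which counts as about the same.

The standard state is the last thing to vary. The harmonic treatment then stands at a barrier of 4.7 kcal/mol in free energy (harmonic, 1 M) above the reactant at its lowest located minimum at ωB97M-V/def2-TZVP//B3LYP-D3(BJ)/def2-SVP in the gas phase. The treatment after Grimme comes out as a barrier of 4.3 kcal/mol in free energy (low modes after Grimme, 1 M) above the reactant at its lowest located minimum at ωB97M-V/def2-TZVP//B3LYP-D3(BJ)/def2-SVP in the gas phase.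

From where does the count begin? One molecule reacts here, and both ends of the step are forms of that molecule. The path has its own minimum at the reactant end, and the count from there comes to a barrier of 4.2 kcal/mol in electronic energy above the minimum at the reactant end of the path at ωB97M-V/def2-TZVP//B3LYP-D3(BJ)/def2-SVP in the gas phase.

Where does the step lead? The calculation has a -49.7 kcal/mol reaction energy in electronic energy between the minima at the two ends of the path at B3LYP-D3(BJ)/def2-SVP in the gas phase. It also has a -57.1 kcal/mol reaction energy in electronic energy between the minima at the two ends of the path at ωB97M-V/def2-TZVP//B3LYP-D3(BJ)/def2-SVP in the gas phase.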